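Which groups sit on the reacting atoms? The step as drawn is `Fc1cc(F)cc([C:2]#[N+:4][CH2-:3])c1.CCC[C:7]#[N:1]>>CCC[C:7]1=[N:1][CH2:3][N:4]=[C:2]1c1cc(F)cc(F)c1`. In the fluorinated molecule, C2 carries a phenyl ring with fluorine at both meta positions. N4 stands next to C2 and bears the formal positive charge, and C3 at the other end is a bare methylene end with the formal negative charge. In the other molecule, C7 carries a propyl chain and N1 is the terminal nitrogen of the cyano group, with no substituent at all. Two bonds form, C2-C7 and C3-N1. Each new bond joins an end of the fluorinated molecule to an end of the cyano group, so the product holds a five-membered ring. C7-N1 and C2-N4, triple on the left, are drawn double on the right. The step drawn here, read from left to right, is a 1,3-dipolar cycloaddition of a nitrile ylide to a cyano group.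

Before any energy is believed, three things have to be known. Where was the saddle point found? How high is the barrier? And how much of that height belongs to the level used? The geometries settle the opening question: the saddle point and the minima on both sides were optimised at B3LYP-D3(BJ)/def2-SVP, and every other level here is a single point on those geometries. Unless something else is named, an energy here is an electronic energy at B3LYP-D3(BJ)/def2-SVP in the gas phase and a barrier is counted from the separated molecules.

A careful reader asks for the shifts ahead of the heights. What does the move to the next level do to the barrier? In electronic energy in the gas phase, the change from B3LYP-D3(BJ)/def2-SVP to M06-2X/def2-TZVP//B3LYP-D3(BJ)/def2-SVP raises the barrier, counted from the separated molecules, by 4.1 kcal/mol. And the move to the remaining level? In electronic energy in the gas phase, the change from B3LYP-D3(BJ)/def2-SVP to ωB97X-D/def2-TZVP//B3LYP-D3(BJ)/def2-SVP raises the barrier, counted from the separated molecules, by 3.9 kcal/mol.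

A shift is a difference, and a reader still has to ask for the heights it connects. How high is the barrier at each level? With the saddle point and the minima on both sides kept as optimised at B3LYP-D3(BJ)/def2-SVP, the barrier in electronic energy above the separated molecules in the gas phase comes to 5.9 kcal/mol at B3LYP-D3(BJ)/def2-SVP, 10.0 kcal/mol at M06-2X/def2-TZVP and 9.8 kcal/mol at ωB97X-D/def2-TZVP.

The same question belongs to the other end of the path. How much energy lies between the separated molecules and the ring product, and with which sign? The ring product comes out with a -59.7 kcal/mol reaction energy in electronic energy between the separate, relaxed molecules of the two sides at B3LYP-D3(BJ)/def2-SVP in the gas phase. The next single point assigns it a -57.9 kcal/mol reaction energy in electronic energy between the separate, relaxed molecules of the two sides at M06-2X/def2-TZVP//B3LYP-D3(BJ)/def2-SVP in the gas phase. The remaining single point assigns it a -62.0 kcal/mol reaction energy in electronic energy between the separate, relaxed molecules of the two sides at ωB97X-D/def2-TZVP//B3LYP-D3(BJ)/def2-SVP in the gas phase.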